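Bonds for `CC(=O)c1ccc([C:7](=[CH2:3])[N-:8][N+:6]#[C:4]C)cc1>>CC(=O)c1ccc([C:7]2=[N:8][N:6]=[C:4](C)[CH2:3]2)cc1`: C4-C3 has to be made, and the drawing breaks none. C7-C3 drops to a single bond and N8-C7 rises to a double bond. C4-N6 is drawn triple on the left and double on the right, and N8-N6 is drawn single on both sides. Substituents: C4 carries a methyl group, C3 is a bare methylene end, and C7 carries an aryl ring with an acetyl group para to it. N8 has the formal negative charge and N6 the formal positive one. The product `CC(=O)c1ccc(C2=NN=C(C)C2)cc1` holds a five-membered ring.

The step drawn here, read from left to right, is a 1,5-electrocyclisation of an N-vinyl nitrile imine.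

Questions for later me: how close are C4 and C3 at the saddle point, how much of the new bond exists there, and how do the other bonds stand by then? Does charge shift on the two atoms that join?

The optimised saddle point has C4-C3 at 2.41 Å at the transition state, and the finished ring has C4-C3 at 1.50 Å at the product end of the path. Bond orders are Wiberg bond orders in the IAO basis and charges are IAO charges, at B3LYP-D3(BJ)/def2-SVP. The new bond shows a C4-C3 bond order of 0.32 at the transition state, and C4-C3 has covered 26% of the way to its product bond order. Around the ring, the same structure has a C7-C3 bond order of 1.50, an N8-C7 bond order of 1.30 and an N8-N6 bond order of 1.33. The old nitrile-type link stands at a C4-N6 bond order of 2.07.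

On charge, the calculation starts from C4 with a charge of 0.03 e at the reactant end of the path and C3 with a charge of -0.37 e. Then the saddle point has C4 with a charge of 0.08 e at the transition state and C3 with a charge of -0.38 e.

Where between reactant and product does this structure lie? The saddle point is early, and along the path the bonds change in one stage.

How high is the climb, and where does the step end? What follows is free energy (harmonic, 1 M) at ωB97M-V/def2-TZVP on geometries from B3LYP-D3(BJ)/def2-SVP in the gas phase wherever nothing else is named, with each barrier counted from the reactant at its lowest located minimum. The climb to the saddle point is a barrier in free energy (harmonic, 1 M) above the reactant at its lowest located minimum at ωB97M-V/def2-TZVP//B3LYP-D3(BJ)/def2-SVP in the gas phase that comes to 15.9 kcal/mol. The step ends with a reaction energy in free energy (harmonic, 1 M) between the separate, relaxed molecules of the two sides at ωB97M-V/def2-TZVP//B3LYP-D3(BJ)/def2-SVP in the gas phase that comes to -47.4 kcal/mol.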